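`C(C)(C)Sc1[s:6][c:11]([C:8]([O:9]CC)=O)[c:12](-[c:5]2[cH:10]cc(c[c:4]2[O:7]C)OC)[c:2]1[C:3]#N`

A thiophene ring and a benzene ring, joined by the single bond C12-C5, sit at the heart of your question: what does it cost to turn one ring past the other? Here is the molecule: `C(C)(C)Sc1[s:6][c:11]([C:8]([O:9]CC)=O)[c:12](-[c:5]2[cH:10]cc(c[c:4]2[O:7]C)OC)[c:2]1[C:3]#N` The moving part is the bond C12-C5. The thiophene also holds an isopropylthio group on the carbon between S6 and C2, and the benzene holds a further methoxy group para to C5. No bond forms or breaks: this is a rotation about the bond between two aromatic rings, through the plane. Next to the axis, C4 bears a methoxy group, C10 bears a hydrogen, C11 bears an acyl carbon and C2 bears a cyano group. Both energies and geometries rest on OrbMol v2, which is a neural network potential. In the flat form C11 lines up with C10, and C2 with C4. A second flat form, C11 beside C4, was left out.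

A forecaster looked at this drawing and reasoned from the ortho groups. All but one of those positions were occupied, with H10 alone on the far edge, and the forecaster took the rings to sit well twisted, though a little short of perpendicular, helped by the outward splay of the five-membered ring, by residual conjugation and by a favourable contact between the ester and the electron-rich aryl face. The forecaster judged this passage the kinder pairing: the slim, linear nitrile slid past the methoxy oxygen, whose methyl pointed away, and the bulky ester faced only H10. The nitrile-oxygen contact still looked repulsive, from lone pair and pi electron clash, and both bonds had to bend outward. The ester, in the forecaster's view, could not stay coplanar with the thiophene next to H10, and it had to twist out of plane and lose conjugation at added cost. The central bond was expected to stretch and the rings to buckle, with some biaryl conjugation regained near the flat form offsetting a little of this. The forecaster settled on a moderate barrier, below what a six-membered analogue would give.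

Now for the calculation, beginning with the answer to your question. Numbers mean gas-phase electronic energy, measured from the starting form. The path passes through a saddle point 17.3 kcal/mol above the start. The path started from one initial conformer. For the barrier the guess stood at 15.0 kcal/mol, 2.3 kcal/mol too low. End minus start is 0.3 kcal/mol, too little to call one the lower.

Next comes the geometry along the path. The twist about C12-C5 reads 3° at the top of the barrier, against about 55° in the starting form and about 60° in the final form. On the twist at the start the forecaster gave 66°, which is about 11° too wide. The torsion angle C11-C12-C5-C4 measures -175° at the top of the barrier.

Take the two edges of the ring pair in turn. On the edge where C11 faces C10, the closest contact at the top of the barrier is C8···H10 at 2.14 Å. C8-C11 turns as well on the way. On the edge where C2 faces C4, the closest contact at the top of the barrier is C3···O7 at 2.44 Å. Finally, look at the axis itself. At the top of the barrier C12-C5 reads 1.50 Å; it is 1.48 Å in the starting form and 1.48 Å in the final form. The potential approximates ωB97M-V with def2-TZVPD.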